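`COC(=O)[C:2](C#N)=[N+:1]=[N-:3].C/[N:8]=[CH:6]/CC(F)F`

Look at C2 in the diazo compound `COC(=O)[C:2](C#N)=[N+:1]=[N-:3]`: you will find an ester group and a cyano group on it, and next to it N1, which is bonded in turn to the terminal N3. In the drawing N1 carries a positive formal charge and N3 a negative one. Now turn to the imine `C/[N:8]=[CH:6]/CC(F)F`. Its nitrogen N8 carries a methyl group, and its carbon C6 carries one hydrogen and a methylene group capped by a difluoromethyl group. With the labels on, the step reads `COC(=O)[C:2](C#N)=[N+:1]=[N-:3].C/[N:8]=[CH:6]/CC(F)F>>COC(=O)[C@@:2]1(C#N)[N:1]=[N:3][N:8](C)[C@@H:6]1CC(F)F`. Compare the two sides and you can read off what changes. Two bonds form, C2-C6 and N3-N8. C2-N1 drops to a single bond, and C6-N8 drops to a single bond too. The product `COC(=O)[C@@:2]1(C#N)[N:1]=[N:3][N:8](C)[C@@H:6]1CC(F)F` holds a five-membered ring, and the formal charges are gone. In that ring, N1 stands between C2 and N3, N8 still has its methyl group, and C2 now holds four groups: the ester group, the cyano group, N1 and C6. C6 holds its hydrogen, its side chain, N8 and C2.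

The step drawn here, read from left to right, is a 1,3-dipolar cycloaddition of a diazo compound to an imine.

Two conventions come in here, and you need them for everything that comes next on the path. Unless something else is named, an energy here is an electronic energy at B3LYP-D3(BJ)/def2-SVP in the gas phase, and a barrier is counted from the complex of the two partners. Charges are IAO charges and bond orders are Wiberg bond orders in the IAO basis. The path runs in one stage.

Walk it with me from the reactant end, with C2-C6 and N3-N8 in view. Where does the transition state lie? The transition state lies at 40% of the stretch of the path in which the bonds change. Look there at C2 and C6, and at N3 and N8: at 40% of the stretch of the path in which the bonds change the electronic energy at B3LYP-D3(BJ)/def2-SVP in the gas phase is 29.9 kcal/mol above the complex of the two partners, with C2-C6 at 2.11 Å (bond order 0.43), N3-N8 at 1.95 Å (0.47). How high is the barrier, then? The climb comes out as a barrier in electronic energy above the complex of the two partners at B3LYP-D3(BJ)/def2-SVP in the gas phase that comes to 29.9 kcal/mol. Beside it stands a barrier in electronic energy above the complex of the two partners at ωB97M-V/def2-TZVP//B3LYP-D3(BJ)/def2-SVP in the gas phase that comes to 31.6 kcal/mol. How far have the bond changes come at the transition state? Judged by how far the bond changes have come at the transition state, 42% on average (under 40% early, over 60% late), the transition state is central; the per cent of the stretch says where it lies on the way, which is another measure.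

Then stay with C2-C6 and N3-N8: at 76% of the stretch of the path in which the bonds change the electronic energy at B3LYP-D3(BJ)/def2-SVP in the gas phase is 7.6 kcal/mol above the complex of the two partners, with C2-C6 at 1.65 Å (bond order 0.89), N3-N8 at 1.52 Å (0.97). At 76% of that stretch the path is not yet at its end: the energy there lies 14.3 kcal/mol above the minimum at the product end of the path. For the whole step the calculation gives a reaction energy of -6.7 kcal/mol in electronic energy between the minima at the two ends of the path at B3LYP-D3(BJ)/def2-SVP in the gas phase.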